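`C[C@:7]1(c2ccc(C#N)cc2)[CH:2]=[CH:1][CH2:3][S:8]1(=O)=O`

In the reactant, C7 carries a methyl group and a phenyl ring with a cyano group in the para position, and it is also bonded to the sulfonyl sulfur S8 and to the alkene carbon C2; the other carbon on S8 is C3, a methylene group attached to the alkene carbon C1. The reaction as drawn is `C[C@:7]1(c2ccc(C#N)cc2)[CH:2]=[CH:1][CH2:3][S:8]1(=O)=O>>C/[C:7](c1ccc(C#N)cc1)=[CH:2]/[CH:1]=[CH2:3].O=[S:8]=O`. The step drawn here, read from left to right, is a cheletropic loss of sulfur dioxide from a 3-sulfolene to a diene. The ring of the reactant has five atoms, one sulfur and four carbons, in the sequence S8, C7, C2, C1, C3. S8 bears two oxygens outside the ring, and its two remaining bonds go to C7 and C3. The ring holds one carbon-carbon double bond, C2-C1, and C2 and C1 each carry one hydrogen. C7 carries no hydrogen. Its four substituents are all different, and the drawing gives this stereocentre one definite configuration. The methyl group, the aromatic ring and the cyano group carry no reacting labels, and their atoms stay out of the list of changing bonds. Two bonds break, C7-S8 and C3-S8, and S8 departs with its two oxygens as sulfur dioxide, the second product. C7-C2 rises to a double bond, C1-C3 rises to a double bond, and C2-C1 drops to a single bond. The new open chain has C7 as a doubly bonded carbon bearing the methyl group and the aromatic ring, with its stereocentre gone, and C3 as a terminal methylene group; as drawn, the methyl group and C1 stand on opposite sides of C7-C2. On geometries from B3LYP-D3(BJ)/def2-SVP throughout: electronic energies in the gas phase, with barriers from the reactant at its lowest located minimum. From B3LYP-D3(BJ)/def2-SVP to ωB97M-V/def2-TZVP this step's barrier goes from 18.3 kcal/mol to 32.3 kcal/mol: by +14.0 kcal/mol. That move has a median of +14.2 kcal/mol in its class (477 steps computed alike) and runs from +13.2 kcal/mol to +15.4 kcal/mol in eight of ten: this step lies inside that span. Add the class's median to a barrier at B3LYP-D3(BJ)/def2-SVP: in eight of ten or more of these steps the sum lay within 1.2 kcal/mol of the barrier at ωB97M-V/def2-TZVP; on a next step of the class allow for as much. This step's own sum, 32.5 kcal/mol, misses its barrier at ωB97M-V/def2-TZVP by 0.2 kcal/mol: within the allowance.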